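`c1([c:9]c(OC[CH:5]=[CH2:6])c(cc1)OC)C(C(c1cc(c(OC)c(OC)c1)OC)=O)=O`

How much does it cost the aryl radical at C9 to bond to the allyl group on its own ring?

Let us put the step on the board: `c1([c:9]c(OC[CH:5]=[CH2:6])c(cc1)OC)C(C(c1cc(c(OC)c(OC)c1)OC)=O)=O>>O(c1c2OC[C@H:5]([CH2:6])[c:9]2c(C(C(=O)c2cc(c(OC)c(OC)c2)OC)=O)cc1)C`.

Read left to right, the step is a five-membered ring closure by an aryl radical on an allyl group.

We read the drawing together. In the reactant, C9 carries the unpaired electron. On the ring, C9 stands between the carbon bearing the allyloxy oxygen and the carbon bearing the two adjacent carbonyl groups. The allyl group offers us two alkene carbons: C5, the inner one, is attached to the methylene next to oxygen, and C6 is the terminal methylene. As drawn, C5-C9 forms, and we see no bond that breaks. C6-C5 is double in the reactant and falls to a single bond in the product. In the product, C5 is bonded to C9, C6 and that methylene, and the unpaired electron stands on C6, outside the new ring.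

So we have two questions about geometry. How far apart are C9 and C5 in the transition structure? And what has the alkene bond become in that same structure?

In the calculation we find C5-C9 of length 2.38 Å at the saddle point, beside a C5-C9 distance of 1.52 Å in the path's last minimum. For the two alkene carbons, we compare C6-C5 measuring 1.32 Å at the start of the path, C6-C5 measuring 1.34 Å in the transition state and C6-C5 measuring 1.49 Å at the path's end.

Now we come back to the cost. For the energies, barriers start from the starting minimum, as gas-phase electronic energy. Both energies and geometries come from a neural network potential, OrbMol v2. For this ring closure, the computation finds a 2.4 kcal/mol barrier. A single initial conformer stands behind the barrier.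

And where does the step finish? The closure carries a reaction energy that comes to -34.7 kcal/mol between the path's two minima. The potential aims to copy ωB97M-V in def2-TZVPD.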